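`C[n:1]1[n:8][c:6](-c2ccccc2)[o:4][c:9]1=O`

In the reactant, a methyl group sits on N1 and a phenyl group on C6, while C9 lies between N1 and O4 and bears an exocyclic oxygen. The reactant is a five-membered ring. The step as drawn is `C[n:1]1[n:8][c:6](-c2ccccc2)[o:4][c:9]1=O>>C[N-:1][N+:8]#[C:6]c1ccccc1.O=[C:9]=[O:4]`. The step drawn here, read from left to right, is a loss of carbon dioxide from a 1,3,4-oxadiazol-2(3H)-one to a nitrile imine. Two ring bonds break, C6-O4 and N1-C9. In the drawn nitrile imine, N8 carries a formal positive charge and is triply bonded to C6, and N1 carries a formal negative charge. C9 leaves with O4 and the exocyclic oxygen as carbon dioxide.

The forecaster reasoned that the ring would have to lose its delocalization and produce a high-energy dipole. It reasoned that the gain of carbon dioxide would compensate only partly in electronic energy, so that the products should lie above the reactant. The barrier should be of the kind that strong heating would overcome. The two ring bonds should not break in step. The forecaster argued that cleaving C6-O4 first would place positive character on C6, where the phenyl group and the lone pair on N8 should stabilize it. Cleaving N1-C9 first would instead put a poorly stabilized charge on C9 and an anion on N1, which the forecaster judged a worse arrangement. C6-O4 should therefore lengthen sooner, and N1-C9 should give way subsequently. With the products above the reactant, the transition state should resemble them, and both ring bonds should be stretched there with C6-N8 already short. The forecaster expected no intermediate plateau, so the path should run in a single stage through one transition state.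

For every energy below, the level is B3LYP-D3(BJ)/def2-SVP in the gas phase and the energies are given in electronic energy, unless something else is named; a barrier is counted from the minimum at the reactant end of the path. Bond orders are Wiberg bond orders in the IAO basis. The bonds to watch are C6-O4 and N1-C9: 3% into the stretch of the path in which the bonds change, the electronic energy at B3LYP-D3(BJ)/def2-SVP in the gas phase stands at 15.0 kcal/mol above the minimum at the reactant end of the path; C6-O4 is 1.53 Å long (bond order 0.93), N1-C9 is 1.39 Å long (1.10).

In which order do these two ring bonds change? The blind forecast that C6-O4 would change before N1-C9 along the path holds: along the path N1-C9 lags behind C6-O4. In the calculation, C6-O4 is half changed at 27% of the stretch of the path in which the bonds change, and N1-C9 is half changed at 57% of that stretch. The blind forecast that the path would run in one stage holds: along the path the bonds change in one stage.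

Where does the transition state lie? The transition state comes at 54% of the stretch of the path in which the bonds change. At that saddle point, C6-O4 is further along than N1-C9 at the transition state. The blind forecast that the transition state would be late holds: judged by how far the bond changes have come, the transition state is late. The climb to it comes out as a barrier in electronic energy above the minimum at the reactant end of the path at B3LYP-D3(BJ)/def2-SVP in the gas phase that comes to 54.6 kcal/mol. Beside it stands a barrier in electronic energy above the minimum at the reactant end of the path at ωB97M-V/def2-TZVP//B3LYP-D3(BJ)/def2-SVP in the gas phase that comes to 60.6 kcal/mol. On the height, the blind forecast of 38.0 kcal/mol for the barrier in electronic energy above the minimum at the reactant end of the path at B3LYP-D3(BJ)/def2-SVP in the gas phase was 16.6 kcal/mol too low.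

For C6-O4 and N1-C9 once more, 74% into the stretch of the path in which the bonds change, the electronic energy at B3LYP-D3(BJ)/def2-SVP in the gas phase stands at 52.8 kcal/mol above the minimum at the reactant end of the path; C6-O4 is 2.74 Å long (bond order 0.03), N1-C9 is 1.88 Å long (0.38). The point at 74% of that stretch is not the path's end: its energy stands 9.8 kcal/mol above the minimum at the product end of the path. The calculation gives a 43.0 kcal/mol reaction energy in electronic energy between the minima at the two ends of the path at B3LYP-D3(BJ)/def2-SVP in the gas phase.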